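What barrier does this step have in two kinds of calculation, and what do I allow for on a next step like it?

Let us read the drawing before anything else: `CS[C:3](=[S:2])[O:1][CH2:7][CH2:8]C=O>>CS[C:3]([SH:2])=[O:1].O=C[CH:8]=[CH2:7]`. As drawn, from left to right, this step is a Chugaev elimination.

Take the reactant, `CS[C:3](=[S:2])[O:1][CH2:7][CH2:8]C=O`, from its left end. A methylthio group sits on C3, and C3 also carries S2 through a double bond and O1 through a single bond. O1 is bonded in turn to C7, a methylene carbon. C7 is bonded to C8, and C8 bears two hydrogens, one of which is H8, along with a formyl group. So the reacting atoms are flanked by two groups: the methylthio group on C3 and the formyl group on C8. Neither of these groups has a bond on the list of changes.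

Now the bonds. The C8-H8 bond breaks and the C7-O1 bond breaks, and the second of these parts the reactant into two molecules. The one bond that forms is H8-S2. Three further bonds change their order: C8-C7 rises to a double bond, O1-C3 rises to a double bond, and C3-S2 drops to a single bond. At the saddle point the reacting atoms S2, C3, O1, C7, C8 and H8 form a ring of six atoms, and the formyl group lies s-cis to the forming C8-C7 double bond.

One product, `CS[C:3](=[O:1])[SH:2]`, is new in being a carbonyl compound with a thiol sulfur on C3. The other, `[CH2:7]=[CH:8]C=O`, is new in its carbon-carbon double bond, which ends in a methylene group and bears the formyl group on C8.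

On geometries from B3LYP-D3(BJ)/def2-SVP throughout: electronic energies in the gas phase, with barriers from the reactant at its lowest located minimum. At M06-2X/def2-TZVP this step's barrier is 42.0 kcal/mol, at ωB97M-V/def2-TZVP 40.5 kcal/mol: a move by -1.5 kcal/mol. Eight of ten of the 105 steps of its class computed alike show a move between -2.0 kcal/mol and -1.1 kcal/mol, with a median of -1.6 kcal/mol: this step lies inside that span. Add the class's median to a barrier at M06-2X/def2-TZVP: in eight of ten or more of these steps the sum lay within 0.5 kcal/mol of the barrier at ωB97M-V/def2-TZVP; on a next step of the class allow for as much. For this step the sum is 40.4 kcal/mol and the barrier at ωB97M-V/def2-TZVP 40.5 kcal/mol: 0.1 kcal/mol apart, within the allowance; without the median added the miss is 1.5 kcal/mol; this step is one of the 105 steps counted.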